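What could the forecaster see, and what was hidden from it? It saw the drawn structures, the list of bonds that change, and the level and medium at which the answer was wanted. It saw no number of the calculation.

The structures themselves say this much. The reactant is `[H]/N=[C:9](/C#N)[CH2:6][C:1](=C)[O:3]C`. In it the methylene carbon C6 sits between C9 and C1. C9 carries the imine nitrogen and the cyano group. C1 carries a terminal methylene group and the methoxy oxygen O3. The products are `C=[C:1]=[CH2:6]` and `[H]/N=[C:9](/C#N)[O:3]C`. Between the two pictures C9-O3 forms, C6-C9 breaks and C1-O3 breaks. In the product the drawn C6-C1 bond is a double bond. The reacting atoms O3, C1, C6 and C9 make a ring of four atoms at the transition state.

What did the forecaster make of that? The forecaster reasoned that a ring of four reacting atoms would overlap poorly and should cost energy. It thought that the imine nitrogen and the cyano group should make C9 open to attack by O3, and that this would moderate the cost. It reasoned that the three bond changes would be coupled, so that no ionised intermediate would be needed. The forecaster judged that the two sides should differ little in energy, and it concluded that the transition state would be central. It expected the oxygen attack on C9 to run slightly ahead of the carbon-carbon cleavage, with the new bond fairly advanced and the breaking bond stretched.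

What has to be known before any of this can be weighed? The geometry of the saddle point comes before the energies. The calculation gives lengths of 1.57 Å for C9-O3 and 1.94 Å for C6-C9 and 1.87 Å for C1-O3 at the transition state.

How far has each bond changed there? That question needs a definition: the bond orders are of Wiberg's kind, in the IAO basis and the charges are IAO charges, at B3LYP-D3(BJ)/def2-SVP on the data set's geometries. The calculation then gives C9-O3 with a bond order of 0.68 at the transition state, C6-C9 with a bond order of 0.48 and C1-O3 with a bond order of 0.40. On the shares of change: C9-O3 has made 64% of its change in bond order, and C6-C9 has made 51% of its change in bond order. For the third bond, C1-O3 has made 62% of its change in bond order. On the mean: on average the three forming and breaking bonds stand at 59% of their change in bond order. The calculation also gives C6-C1 with a bond order of 1.31 and a synchronicity of 0.93 at the transition state.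

Where does the charge sit in the ring? The calculation gives a charge of 0.28 e on C9 at the transition state and a charge of -0.39 e on C6. Beside them stand a charge of 0.21 e on C1 and a charge of -0.34 e on O3.

How high is the saddle point? An energy needs a convention: barriers are counted from the reactant as the data set optimised it on its own; unless something else is named they are given in electronic energy, in the gas phase, at B3LYP-D3/TZVP. The RGD1 data set gives the energies, at B3LYP-D3/TZVP; ours, on the set's geometries, are the bond orders and charges, at B3LYP-D3(BJ)/def2-SVP; the set assigned the saddle point to this reaction with a trained classifier, and it reports no path followed from it at a DFT level. The calculation gives a barrier of 85.4 kcal/mol in electronic energy at B3LYP-D3/TZVP in the gas phase (above the reactant as the data set optimised it on its own). How do the two sides compare? The calculation gives a reaction energy in electronic energy at B3LYP-D3/TZVP in the gas phase (between the molecules of the two sides, each as the data set optimised it on its own) that comes to 31.5 kcal/mol. At this level the two sides lie further apart in energy than the forecaster expected, with the products higher. And the way back? There the calculation gives a reverse barrier in electronic energy at B3LYP-D3/TZVP in the gas phase (above the separate products, each as the data set optimised it on its own) that comes to 53.9 kcal/mol.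

Now the verdicts, item by item. On the barrier: the blind forecast of 39.0 kcal/mol for the barrier in electronic energy at B3LYP-D3/TZVP in the gas phase (above the reactant as the data set optimised it on its own) came out 46.4 kcal/mol too low. On the forming bond: the blind forecast of 1.90 Å for C9-O3 at the transition state came out 0.33 Å too long. On the breaking carbon-carbon bond: the forecast of 2.10 Å for C6-C9 came out 0.16 Å too long. On the position of the transition state: the blind forecast that the transition state would be central holds: the transition state is central.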